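Look first at what the forecaster could see and what stayed hidden: the structures, the bonds that change, the level and the medium were on view, and no number from the calculation was. You start from the same place, with this reaction: `N#CC[C:7]1(CC#N)[CH:2]=[CH:6][CH:5]=[CH:1][CH2:8][S:10]1(=O)=O>>N#CC[C:7](CC#N)=[CH:2]/[CH:6]=[CH:5]\[CH:1]=[CH2:8].O=[S:10]=O`.

As drawn, from left to right, this step is a cheletropic loss of sulfur dioxide from a 2,7-dihydrothiepine 1,1-dioxide to a hexa-1,3,5-triene whose middle double bond is cis along the chain.

Take a pencil and follow the atoms with me. The ring has seven members. Walk from C7 to C8 the long way and you pass C2, C6, C5 and C1; the short way leads through S10, which carries two oxygens. C7 bears two cyanomethyl groups, and C8 is a plain methylene. S10 sits between C7 and C8, so both breaking bonds meet at one atom: C7-S10 and C8-S10 break, and the sulfur leaves with its oxygens as sulfur dioxide. Around the chain, C2-C6 and C5-C1 drop to single bonds, while C7-C2, C6-C5 and C1-C8 rise to double bonds.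

Which of the two bonds to sulfur should have stretched further at the saddle point? The forecaster reasoned that quaternary C7 would gain more from losing its bond to sulfur, so C7-S10 should stretch further than C8-S10. And how high a climb? The forecaster judged the barrier from three things: a flexible seven-membered ring, a sulfur already in its high oxidation state, and the relief expected at C7. Where on the path should the saddle point lie? Both bonds should be stretched without being broken, so the transition state should sit midway along the path.

Now to the calculation. Energies are given in electronic energy at M06-2X/def2-TZVP//B3LYP-D3(BJ)/def2-SVP in the gas phase, unless something else is named, and a barrier is counted from the reactant at its lowest located minimum. How do the two sides of the reaction compare? The calculation gives a reaction energy in electronic energy between the separate, relaxed molecules of the two sides at M06-2X/def2-TZVP//B3LYP-D3(BJ)/def2-SVP in the gas phase that comes to 13.0 kcal/mol. And the climb? Keeping the structures of the saddle point and of the minima on both sides as B3LYP-D3(BJ)/def2-SVP gave them, the barrier in electronic energy above the reactant at its lowest located minimum in the gas phase is 19.4 kcal/mol at B3LYP-D3(BJ)/def2-SVP, 19.1 kcal/mol at B3LYP/6-31G(d), 28.8 kcal/mol at M06-2X/6-311+G(d,p), 29.1 kcal/mol at ωB97X-D/6-311+G(d,p) and 32.1 kcal/mol at M06-2X/def2-TZVP. The blind forecast of 26.0 kcal/mol for the barrier in electronic energy above the reactant at its lowest located minimum at M06-2X/def2-TZVP//B3LYP-D3(BJ)/def2-SVP in the gas phase came out 6.1 kcal/mol too low. What happens when you surround the molecule with a continuum? Going from the gas phase to the SMD (solvation model based on density) continuum model of acetonitrile at B3LYP-D3(BJ)/def2-SVP, in electronic energy, moves the barrier, counted from the reactant at its lowest located minimum, by 0.4 kcal/mol, which counts as about the same.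

Turn now to the geometry, and begin with the ring as it stands before anything happens. The reactant has C7-S10 at 1.93 Å at the reactant end of the path and C8-S10 at 1.83 Å. At the saddle point you find C7-S10 at 2.26 Å at the transition state. The forecast of 2.45 Å for C7-S10 came out 0.19 Å too long. On the methylene side the optimised structure has C8-S10 at 2.44 Å. The forecast of 2.25 Å for C8-S10 came out 0.19 Å too short. Set side by side, C7-S10 at the transition state, 2.26 Å, is shorter than C8-S10, 2.44 Å.

Lengths are one measure; what about the electrons? By bond order is meant the Wiberg bond order in the IAO basis, by charge the IAO charge, at B3LYP-D3(BJ)/def2-SVP. How much of each bond to sulfur is left? The bond order of C8-S10 at the transition state, 0.24, is smaller than that of C7-S10, 0.33. Along the chain, the bonds heading for double bonds stand at a bond order of 1.35 for C7-C2 at the transition state, a bond order of 1.45 for C6-C5 and a bond order of 1.51 for C1-C8. The two drawn as double in the ring show a bond order of 1.41 for C2-C6 and a bond order of 1.36 for C5-C1. What does the departing sulfur do? The calculation places S10 with a charge of 1.86 e at the reactant end of the path, and then S10 with a charge of 1.47 e at the transition state. At the methylene carbon you read C8 with a charge of -0.43 e at the reactant end of the path, and then C8 with a charge of -0.30 e at the transition state. The quaternary carbon has C7 with a charge of -0.12 e at the reactant end of the path, and then C7 with a charge of -0.04 e at the transition state.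

So how far have the two bonds come? C7-S10 has covered 50% of the way to its product bond order, and C8-S10 has covered 70% of the way to its product bond order. C8-S10 is further along than C7-S10 at the transition state, and the two breaking bonds have made 60% of their change in bond order on average at the transition state. Along the path the bonds change in one stage. The blind forecast that the transition state would be central holds: this is a central transition state.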